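The 4-bromophenyl member: `O=[S:2]1(=O)[CH2:6][CH:5]=[CH:1][C@H:8]1c1ccc(Br)cc1>>O=[S:2]=O.Brc1ccc(/[CH:8]=[CH:1]/[CH:5]=[CH2:6])cc1`

The pentafluorophenyl member: `O=[S:2]1(=O)[CH2:6][CH:5]=[CH:1][C@H:8]1c1c(F)c(F)c(F)c(F)c1F>>O=[S:2]=O.Fc1c(F)c(F)c(/[CH:8]=[CH:1]/[CH:5]=[CH2:6])c(F)c1F`

Read from left to right, both reactions drawn here are of one class: each is a cheletropic loss of sulfur dioxide from a 3-sulfolene to a diene.

Single change between the two: the aryl group on C8. In the 4-bromophenyl member it is a phenyl ring with bromine at the para position and hydrogen on the other four free ring carbons. In the pentafluorophenyl member, all five free ring carbons carry fluorine. Everything else in the two drawings is identical.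

Each reactant is a five-membered ring of one sulfur and four carbons. Going round it: S2, C6, C5, C1, C8, back to S2. S2 carries two oxo oxygens, C6 is a methylene, C5 and C1 share the ring double bond, and C8 is a stereocentre bearing one hydrogen and the aryl group. The varied group stands directly on a reacting atom. C8 is one of the two carbons bonded to sulfur.

Two bonds break: C6-S2 and C8-S2. No bond forms between atoms that were unbonded in the reactant. C6-C5 rises to a double bond, C1-C8 rises to a double bond, and C5-C1 drops to a single bond. S2 leaves with its two oxygens as sulfur dioxide. The other product is an open four-carbon diene running C6, C5, C1, C8, with a terminal methylene at C6 and the aryl group at C8, drawn with the aryl group and C5 trans across C1-C8.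

Both media use one set of geometries, optimised in the gas phase; a gap is called only where it is larger than 1.0 kcal/mol; for either member a barrier is the height above the reactant at its lowest located minimum; all barriers here are electronic energies from one level, B3LYP-D3(BJ)/def2-SVP.

In the gas phase, the 4-bromophenyl member has a barrier of 15.7 kcal/mol and the pentafluorophenyl member one of 16.8 kcal/mol: the 4-bromophenyl member has the lower barrier, by 1.1 kcal/mol.

In a conductor-like polarizable continuum model of toluene the barrier is 16.2 kcal/mol for the 4-bromophenyl member and 17.1 kcal/mol for the pentafluorophenyl member: the two lie 0.9 kcal/mol apart, too close to call.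

With the change of medium the 4-bromophenyl member's barrier moves by +0.5 kcal/mol and the pentafluorophenyl member's by +0.3 kcal/mol; the pentafluorophenyl member's barrier less the 4-bromophenyl member's makes a gap of +1.1 kcal/mol before the change and of +0.9 kcal/mol after, a move of 0.2 kcal/mol.

With 397 pairs of 293 reactions of this class counted, barriers move by 0.6 kcal/mol in the median, gaps by 0.4 kcal/mol, each taken without its sign; in eight of ten pairs the gap moves by 0.8 kcal/mol at most; the order that is called in the gas phase, in 225 pairs, stands in the conductor-like model of toluene in 197, is turned round in none and is too close to call in 28; this pair is one of those counted.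

Where a further pair of the class comes in, the gap in the gas phase stands for the gap in the conductor-like model of toluene, give or take 0.8 kcal/mol in eight cases of ten; against a gap's 0.4 kcal/mol, a barrier's own median move is 0.6 kcal/mol: more, but not twice as much; these numbers are on the change of medium alone, not on how true the continuum model is.

This pair's gap moves by 0.2 kcal/mol, within the allowance of 0.8 kcal/mol; the pair's order, called in the gas phase, comes too close to call in the conductor-like model of toluene.

How often such an estimate holds was counted on some computed cases of the class; for further cases it may hold less often.

The gas-phase barriers are better taken from ωB97M-V/def2-TZVP, which on the same geometries gives 29.4 kcal/mol for the 4-bromophenyl member and 30.4 kcal/mol for the pentafluorophenyl member.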